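The same two molecules stand at the start of both paths: `[N-:6]=[N+:2]=[O:9]` and `COc1ccc(C[C:7]#[CH:8])cc1`. What differs is which end of the three-atom chain meets which carbon of the triple bond. C7 carries the methylene group with its methoxy-substituted ring, and C8 carries a hydrogen. N6 and O9 are the ends of the chain, with N2 between them. Two orientations exist, and each closes a ring of five atoms.

On the substituted carbon at nitrogen path the reaction runs as `[N-:6]=[N+:2]=[O:9].COc1ccc(C[C:7]#[CH:8])cc1>>COc1ccc(C[c:7]2[n:6][n:2][o:9][cH:8]2)cc1`. Here O9-C8 forms and N6-C7 forms, and the product is `COc1ccc(C[c:7]2[cH:8][o:9][n:2][n:6]2)cc1`, with the methylene group on a ring carbon bonded to N6. On the substituted carbon at oxygen path the reaction runs as `[N-:6]=[N+:2]=[O:9].COc1ccc(C[C:7]#[CH:8])cc1>>COc1ccc(C[c:7]2[o:9][n:2][n:6][cH:8]2)cc1`. Here O9-C7 forms and N6-C8 forms, and the product is `COc1ccc(C[c:7]2[cH:8][n:6][n:2][o:9]2)cc1`, with the methylene group on a ring carbon bonded to O9.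

The drawings leave the real questions open, and a sceptic has to ask them one at a time. What are the distances of the new bonds at each transition state? How high is each barrier above the common start? Can the two barriers be told apart at all? And where do the two transition states differ?

Charges will enter this account, and by bond order is meant the Wiberg bond order in the IAO basis, by charge the IAO charge, at B3LYP-D3(BJ)/def2-SVP. Take the distances now. The optimised structure on the nitrogen side shows 2.12 Å for O9-C8 and 2.05 Å for N6-C7 at the transition state of the substituted carbon at nitrogen path. Its rival has 2.19 Å for O9-C7 and 2.01 Å for N6-C8 at the transition state of the substituted carbon at oxygen path. In both, the reacting atoms form a ring of five atoms. Do distances like these place the structures nearer the start of the path or nearer its end? The transition state is early in both paths.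

A geometry alone says nothing about height, and the energy scale has to be fixed next: energies are given in electronic energy at ωB97M-V/def2-TZVP//B3LYP-D3(BJ)/def2-SVP in the gas phase, unless something else is named, and a barrier is counted from the separated molecules. Each path has its barrier, and the barrier in electronic energy above the separated molecules at ωB97M-V/def2-TZVP//B3LYP-D3(BJ)/def2-SVP in the gas phase on the substituted carbon at oxygen path, 27.9 kcal/mol, and that on the substituted carbon at nitrogen path, 28.7 kcal/mol, are about the same. How wide is the gap in plain figures? The barrier in electronic energy above the separated molecules at ωB97M-V/def2-TZVP//B3LYP-D3(BJ)/def2-SVP in the gas phase of the substituted carbon at nitrogen path and that of the substituted carbon at oxygen path lie 0.8 kcal/mol apart, which counts as about the same. Does a gap of that size allow a verdict? The substituted carbon at oxygen path and the substituted carbon at nitrogen path lie too close to name a winner.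

A careful reader still wants to know what separates the two transition states. Begin with O9, the atom that ends up on a different carbon in each path. In the calculation, the charge on O9 at the transition state of the substituted carbon at oxygen path, -0.30 e, is more negative than that at the transition state of the substituted carbon at nitrogen path, -0.27 e. Then comes N6, the other end of the chain: the charge on N6 at the transition state of the substituted carbon at oxygen path, -0.14 e, and that at the transition state of the substituted carbon at nitrogen path, -0.16 e, are about the same.

The two carbons remain to be checked. The computed structure with O9 facing C7 carries a charge of 0.04 e on C7 at the transition state of the substituted carbon at oxygen path and a charge of -0.21 e on C8. The one with N6 facing C7 carries a charge of -0.01 e on C7 at the transition state of the substituted carbon at nitrogen path and a charge of -0.17 e on C8.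

What about the far ends of the two paths? The products differ in the atom that joins the substituted ring carbon, and the reaction energy in electronic energy between the separate, relaxed molecules of the two sides at ωB97M-V/def2-TZVP//B3LYP-D3(BJ)/def2-SVP in the gas phase on the substituted carbon at nitrogen path, -45.4 kcal/mol, is higher than that on the substituted carbon at oxygen path, -48.0 kcal/mol. The calculation that supplied the geometries carries barriers of its own, and there the barrier in electronic energy above the separated molecules at B3LYP-D3(BJ)/def2-SVP in the gas phase on the substituted carbon at oxygen path, 22.0 kcal/mol, is lower than that on the substituted carbon at nitrogen path, 23.1 kcal/mol.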